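A: On the left of `CCN(CC)c1ccc(/C=N/Nc2nonc2N)[c:7]([O-:9])c1.[CH3:8][Br:6]>>CCN(CC)c1ccc(/C=N/Nc2nonc2N)[c:7]([O:9][CH3:8])c1.[Br-:6]`, O9 carries a formal negative charge and sits on the ring carbon C7. One ring neighbour of C7 bears the chain with the carbon-nitrogen double bond; the other bears only hydrogen, and next to it stands the carbon with the diethylamino group. C8 carries three hydrogens and Br6.

B: And on the right?

A: O9 is bonded to C8, and Br6 stands alone with the negative charge. So O9-C8 forms and C8-Br6 breaks.

B: What class of step is that?

A: As drawn, from left to right, this step is a displacement of halide from an alkyl halide by an aryloxide.

B: How high is its saddle point? Is there one answer, or several, according to the kind of energy and the zero?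

A: We need a convention: the setting, unless another is named: electronic energy, OrbMol v2, the gas phase, with a barrier measured from the separated molecules. OrbMol v2, a neural network potential taught on ωB97M-V/def2-TZVPD results, gave the structures and energies; only one starting conformer was followed. Here the step shows a 3.4 kcal/mol barrier above the separated molecules, in electronic energy.

B: And when we turn to free energy?

A: The step then shows a 15.3 kcal/mol barrier above the separated molecules, in free energy (low modes after Grimme, 1 atm). The barrier, counted from the separated molecules, rises by 11.9 kcal/mol when free energy (low modes after Grimme, 1 atm) takes the place of electronic energy.

B: What is that treatment of the low modes?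

A: Each vibration's entropy is taken between that of a simple oscillator and that of a free rotor, closer to the rotor the softer the vibration.

B: What does the other standard state give?

A: There the step shows a 13.5 kcal/mol barrier above the separated molecules, in free energy (low modes after Grimme, 1 M). The barrier, counted from the separated molecules, rises by 10.1 kcal/mol when free energy (low modes after Grimme, 1 M) takes the place of electronic energy.

B: Back to electronic energy, with a second zero: how high is the barrier when the two partners sit together beforehand?

A: The step shows a 12.1 kcal/mol barrier above the complex of the two partners, in electronic energy. Counted from the complex of the two partners the barrier in electronic energy is 8.7 kcal/mol higher than counted from the separated molecules.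

B: And from that same zero in free energy?

A: The count comes out as a 13.8 kcal/mol barrier above the complex of the two partners, in free energy (low modes after Grimme, 1 atm).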